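Bonds to make and break in `N#C[C:8]1=[CH:5]C[CH:4]=[CH:6]1.c1coc([CH:1]=[S:7])n1>>N#C[C:8]1=[CH:6][C@H:4]2C[C@@H:5]1[C@@H:1](c1ncco1)[S:7]2`: C5-C1 and C4-S7 are the new ones on the product side, and the losses are all in bond order, with no pair of atoms coming apart. As drawn, from left to right, this step is a hetero-Diels-Alder reaction of a diene with a thiocarbonyl compound.

On the left stand two molecules. The diene `N#C[C:8]1=[CH:5]C[CH:4]=[CH:6]1` is a cyclopentadiene, a five-membered carbon ring with C5-C8 and C6-C4 as its double bonds and C8-C6 as the single bond between them; the ring's fifth atom is an unlabelled methylene carbon. C5 and C4 are the ends of the diene, each with one hydrogen, and the cyano group is on the inner carbon C8. The thiocarbonyl partner `[S:7]=[CH:1]c1ncco1` is a thioaldehyde: C1 is double-bonded to S7 and carries one hydrogen and an oxazole ring, attached through the oxazole carbon between its oxygen and nitrogen.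

On the right stands one bicyclic molecule, `N#C[C:8]1=[CH:6][C@H:4]2C[C@@H:5]1[C@@H:1](c1ncco1)[S:7]2`. C5-C8 drops to a single bond, C6-C4 drops to a single bond, C1-S7 drops to a single bond, and C8-C6 rises to a double bond. The new six-membered ring runs through C4, C6, C8, C5, C1 and S7, with the methylene carbon as a bridge across it. S7 is now a thioether sulfur, and C4, C5 and C1 are stereocentres, each drawn with a defined configuration.

The class is one in which two molecules become one; a single level serves throughout, B3LYP-D3(BJ)/def2-SVP in the gas phase, for geometries and harmonic frequencies too; each reaction energy is the difference between the separate, relaxed molecules of the two sides: what the product side has, less what the reactant side has; the free energies refer to 298.15 K and to ideal gases at 1 atm each; by the entropy term is meant minus the temperature times the step's change of entropy: plus where entropy falls, minus where it rises. This step has an electronic reaction energy of -28.8 kcal/mol; in free energy it stands at -11.0 kcal/mol: a correction of +17.8 kcal/mol. Two molecules end as one, so free motion has turned into vibration: the entropy term alone comes to +14.5 kcal/mol; what is left of the correction, +3.3 kcal/mol, is zero-point energy and thermal enthalpy. Over 30,148 computed steps of every class in which two molecules become one (up to 28 non-hydrogen atoms), the correction has a median of +18.1 kcal/mol, and four in five lie between +16.0 kcal/mol and +19.8 kcal/mol; for a similar step of a class not counted here the rule by the count of molecules says: add 18.1 kcal/mol to its electronic reaction energy; margin 2.1 kcal/mol. That count is mostly of cycloadditions, though, and a whole class of any kind can lie outside its margin, often at about 15 kcal/mol. For the 160 steps counted in this class alone the correction has a median of +17.9 kcal/mol and spans +16.9 kcal/mol to +18.9 kcal/mol in four cases of five; the step told here stands inside that range. Knowing the class sharpens the estimate: add 17.9 kcal/mol to the electronic reaction energy of a further step to reach the one in free energy, margin 1.0 kcal/mol, which is that range's greatest distance from the median and holds at least four in five of the counted corrections; the margins told here describe the correction's spread, not the reaction energy's accuracy. Here the rule by the count of molecules yields -10.7 kcal/mol and the calculation -11.0 kcal/mol: a gap of 0.3 kcal/mol, inside that rule's margin of 2.1 kcal/mol. The class's rule on this step: -28.8 kcal/mol plus 17.9 kcal/mol gives -10.9 kcal/mol, which lies 0.1 kcal/mol from the computed -11.0 kcal/mol, inside the class's margin of 1.0 kcal/mol; of the two the class's rule lands nearer.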